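Bonds to account for in `C/[CH:9]=[CH:5]/[CH2:2][O:7]/[CH:8]=[CH:3]/c1ccccc1F>>C[C@H:9]([CH:5]=[CH2:2])[C@H:3](c1ccccc1F)[CH:8]=[O:7]`: C3-C9 has to form and O7-C2 has to break. Alongside them, C8-O7 rises to a double bond and C2-C5 rises to a double bond, while C3-C8 drops to a single bond and C5-C9 drops to a single bond. As drawn, from left to right, this step is a Claisen-type [3,3]-sigmatropic rearrangement of an allyl vinyl or allyl aryl ether, sulfide or amine.

Reading the drawing: O7 links the two halves of the reactant, with the methylene end C2 on one side and C8 on the other. C9 carries the methyl group and C3 carries the fluorophenyl ring. In the product, C3 and C9 are neighbours. C3 holds the ring and the aldehyde carbon C8, and C9 holds the methyl group and the vinyl group made of C5 and C2. Both carbons are stereocentres as drawn. At the saddle point the reacting atoms form a ring of six atoms, a chair.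

The saddle point and the minima on both sides were optimised at B3LYP-D3(BJ)/def2-SVP, and every other level here is a single point on those geometries. The level is B3LYP-D3(BJ)/def2-SVP in the gas phase, the energies are given in electronic energy and a barrier is counted from the reactant at its lowest located minimum, unless something else is named. Open for me: how high is the barrier at each level, what is the reaction energy at each, and how far does each single-point barrier sit from the number at the geometry's own level?

The geometry's own level comes first, and the calculation gives a 24.7 kcal/mol barrier at B3LYP-D3(BJ)/def2-SVP in the gas phase, in electronic energy, above the reactant at its lowest located minimum. The single points follow, one functional after another and one basis set after another. The opening one comes out as a 22.8 kcal/mol barrier at B3LYP-D3(BJ)/6-31G(d)//B3LYP-D3(BJ)/def2-SVP in the gas phase, in electronic energy, above the reactant at its lowest located minimum. Next stands a 28.4 kcal/mol barrier at PBE0-D3(BJ)/def2-SVP//B3LYP-D3(BJ)/def2-SVP in the gas phase, in electronic energy, above the reactant at its lowest located minimum. Then comes a 32.1 kcal/mol barrier at M06-2X/6-31G(d)//B3LYP-D3(BJ)/def2-SVP in the gas phase, in electronic energy, above the reactant at its lowest located minimum. After that I note a 30.4 kcal/mol barrier at M06-2X/6-311+G(d,p)//B3LYP-D3(BJ)/def2-SVP in the gas phase, in electronic energy, above the reactant at its lowest located minimum. The list closes with a 30.5 kcal/mol barrier at ωB97M-V/def2-TZVP//B3LYP-D3(BJ)/def2-SVP in the gas phase, in electronic energy, above the reactant at its lowest located minimum.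

Now the reaction energies, in the same order. The calculation starts from a reaction energy of -10.7 kcal/mol at B3LYP-D3(BJ)/def2-SVP in the gas phase, in electronic energy, between the reactant and the product, each at its lowest located minimum. The opening single point has a reaction energy of -11.6 kcal/mol at B3LYP-D3(BJ)/6-31G(d)//B3LYP-D3(BJ)/def2-SVP in the gas phase, in electronic energy, between the reactant and the product, each at its lowest located minimum. Next is a reaction energy of -11.4 kcal/mol at PBE0-D3(BJ)/def2-SVP//B3LYP-D3(BJ)/def2-SVP in the gas phase, in electronic energy, between the reactant and the product, each at its lowest located minimum. Then I write down a reaction energy of -11.4 kcal/mol at M06-2X/6-31G(d)//B3LYP-D3(BJ)/def2-SVP in the gas phase, in electronic energy, between the reactant and the product, each at its lowest located minimum. After it stands a reaction energy of -12.6 kcal/mol at M06-2X/6-311+G(d,p)//B3LYP-D3(BJ)/def2-SVP in the gas phase, in electronic energy, between the reactant and the product, each at its lowest located minimum. The closing entry is a reaction energy of -13.8 kcal/mol at ωB97M-V/def2-TZVP//B3LYP-D3(BJ)/def2-SVP in the gas phase, in electronic energy, between the reactant and the product, each at its lowest located minimum.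

Now each single-point barrier against the geometry's own level, again in that order. To begin, in electronic energy in the gas phase, the change from B3LYP-D3(BJ)/def2-SVP to B3LYP-D3(BJ)/6-31G(d)//B3LYP-D3(BJ)/def2-SVP lowers the barrier, counted from the reactant at its lowest located minimum, by 1.9 kcal/mol. Next, in electronic energy in the gas phase, the change from B3LYP-D3(BJ)/def2-SVP to PBE0-D3(BJ)/def2-SVP//B3LYP-D3(BJ)/def2-SVP raises the barrier, counted from the reactant at its lowest located minimum, by 3.7 kcal/mol. For the pair after that, in electronic energy in the gas phase, the change from B3LYP-D3(BJ)/def2-SVP to M06-2X/6-31G(d)//B3LYP-D3(BJ)/def2-SVP raises the barrier, counted from the reactant at its lowest located minimum, by 7.4 kcal/mol, and in electronic energy in the gas phase, the change from B3LYP-D3(BJ)/def2-SVP to M06-2X/6-311+G(d,p)//B3LYP-D3(BJ)/def2-SVP raises the barrier, counted from the reactant at its lowest located minimum, by 5.7 kcal/mol. To close the notes, in electronic energy in the gas phase, the change from B3LYP-D3(BJ)/def2-SVP to ωB97M-V/def2-TZVP//B3LYP-D3(BJ)/def2-SVP raises the barrier, counted from the reactant at its lowest located minimum, by 5.8 kcal/mol.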